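Reading this as a synthetic chemist, I start at the reactant end of the path, with the two partners as drawn: `C1CC1[NH2+:3][BH3-:1].N#Cc1cccc([CH:9]=[O:8])c1>>C1CC1[NH:3][BH2:1].N#Cc1cccc([CH2:9][OH:8])c1`. As drawn, from left to right, this step is a transfer of two hydrogens from an amine borane to a carbonyl group.

Take the left partner. N3 carries the three-membered carbon ring, H3 and B1, and B1 carries H1 and two other hydrogens. The formal plus charge stands on N3 and the formal minus charge on B1. In the right partner, C9 is the aldehyde carbon, double bonded to O8, and it sits on a benzene ring that also carries a cyano group.

Now read across the arrow. H1 goes from B1 to C9, and H3 goes from N3 to O8. So the two hydrogens leave neighbouring atoms and arrive on neighbouring atoms. H1-C9 forms and H3-O8 forms. B1-H1 breaks and H3-N3 breaks. C9-O8 drops to a single bond, which leaves an alcohol on the right. On the left, N3 stays joined to B1, and neither atom has a formal charge. The carbon ring and the cyano group stay as they are drawn.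

Two conventions for what comes next. Here, unless something else is named, an energy here is an electronic energy at B3LYP-D3(BJ)/def2-SVP in the gas phase and a barrier is counted from the complex of the two partners. Also, charges are IAO charges and bond orders are Wiberg bond orders in the IAO basis.

Look now at H1, between B1 and C9, and at H3, between N3 and O8. 24% of the way along the stretch of the path in which the bonds change, the electronic energy at B3LYP-D3(BJ)/def2-SVP in the gas phase lies 8.7 kcal/mol above the complex of the two partners; H3-O8 measures 1.57 Å (bond order 0.14), H1-C9 measures 1.70 Å (0.18), H3-N3 measures 1.05 Å (0.75), B1-H1 measures 1.25 Å (0.76).

Where does the transition state lie? The transition state is reached at 41% of the stretch of the path in which the bonds change.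

How high is the climb to it? The calculation gives an 11.2 kcal/mol barrier at B3LYP-D3(BJ)/def2-SVP in the gas phase, in electronic energy, above the complex of the two partners. Beside it stands a 14.4 kcal/mol barrier at ωB97M-V/def2-TZVP//B3LYP-D3(BJ)/def2-SVP in the gas phase, in electronic energy, above the complex of the two partners.

How far have the bond changes come at that saddle point? Judged by how far the bond changes have come at the transition state, 37% on average (under 40% early, over 60% late), the transition state is early; the per cent of the stretch says where it lies on the way, which is another measure.

Do the two bonds at H3 change one after the other, or side by side? Along the path H3-O8 and H3-N3 change together.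

And the two bonds at H1, at the transition state? B1-H1 and H1-C9 are about equally far along at the transition state.

Which of the two new bonds has come further there? H1-C9 is further along than H3-O8 at the transition state.

Now turn to O8 and C9, the two atoms taking up the hydrogens, and read H3-O8 and H1-C9. 73% of the way along the stretch of the path in which the bonds change, the electronic energy at B3LYP-D3(BJ)/def2-SVP in the gas phase lies 5.4 kcal/mol below the complex of the two partners; H3-O8 measures 0.98 Å (bond order 0.75), H1-C9 measures 1.12 Å (0.83), H3-N3 measures 1.69 Å (0.12), B1-H1 measures 1.75 Å (0.11).

The path goes on beyond the point at 73% of that stretch: the energy there is still 10.2 kcal/mol above the minimum at the product end of the path. The step as a whole has a reaction energy of -15.6 kcal/mol at B3LYP-D3(BJ)/def2-SVP in the gas phase, in electronic energy, between the minima at the two ends of the path.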